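A: On seeing `CCNC(C)(O)O`, the forecaster thought of a fragmentation in which a hydroxyl hydrogen would have to be handed to a saturated carbon.

B: Set the pictures side by side for me. What do the drawn structures say?

A: The labelled reaction is `C[C:3](O)([OH:4])[NH:8][CH2:5][CH3:7]>>C[C:3](O)=[O:4].[NH:8]=[CH2:5].[CH4:7]`. In the reactant H4 sits on O4, O4 on C3, C3 on N8, N8 on C5, and C5 on the methyl carbon C7. On the product side there are three molecules: `C[C:3](=[O:4])O`, `[CH2:5]=[NH:8]` and `[CH4:7]`. C7-H4 forms. O4-H4 breaks, C3-N8 breaks and C5-C7 breaks. C3-O4 rises to a double bond, and C5-N8 rises to a double bond. The reacting atoms form a ring of six atoms at the saddle point.

B: And how did the forecaster weigh that?

A: The forecaster reasoned that handing a hydrogen to an alkyl carbon should be costly, since that carbon was thought to have no lone pair and no pi system to receive it. It reasoned that the growing methane fragment would stabilise nothing at the saddle point. The forecaster reasoned that the new carbonyl and the new carbon-nitrogen double bond would soften the cost, but it expected the hydrogen transfer and the carbon-carbon scission to outweigh them. A very high barrier was what it expected.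

B: What about the geometry?

A: The forecaster argued that the methyl fragment would have to be largely detached before it could accept the hydrogen, so it expected a strongly stretched carbon-carbon distance. The oxygen-hydrogen bond should, in the forecaster's view, be stretched to a lesser degree. The forecaster concluded that the carbon-carbon cleavage would have to be advanced before the carbonyl could pay off, so it expected a late transition state.

B: Then the geometry of the saddle point, before any energy.

A: The calculation gives C7-H4 at 1.34 Å and O4-H4 at 1.30 Å and C3-N8 at 1.56 Å and C5-C7 at 2.26 Å at the transition state.

B: Distances are one thing. How far has each bond changed?

A: A word on the measure: bond orders are Wiberg bond orders in the IAO basis and charges are IAO charges, at B3LYP-D3(BJ)/def2-SVP on the data set's geometries. By that measure C5-C7 has made 66% of its change in bond order at the transition state, and O4-H4 has made 55% of its change in bond order. For the new bond, C7-H4 has made 49% of its change in bond order.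

B: And the bond between C3 and N8?

A: There C3-N8 has made 23% of its change in bond order. Set against the carbon-carbon bond, the bond order of C3-N8 at the transition state, 0.79, is larger than that of C5-C7, 0.34. Over the whole set, the four forming and breaking bonds have made 48% of their change in bond order on average at the transition state, and the calculation gives a synchronicity of 0.82 at the transition state.

B: Where does the charge sit in the six-atom ring?

A: The calculation puts -0.61 e on C7 at the transition state and 0.25 e on H4.

B: Now the energies. What is the convention?

A: For everything in kcal/mol, barriers are counted from the reactant as the data set optimised it on its own; unless something else is named they are given in electronic energy, in the gas phase, at B3LYP-D3/TZVP. The energies are the RGD1 data set's own, at B3LYP-D3/TZVP; the set assigned the saddle point to this reaction with a trained classifier and reports no path followed from it at a DFT level; bond orders and charges are ours, at B3LYP-D3(BJ)/def2-SVP on the data set's geometries.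

B: How high is the saddle point?

A: The calculation gives a barrier of 62.2 kcal/mol in electronic energy at B3LYP-D3/TZVP in the gas phase (above the reactant as the data set optimised it on its own).

B: And the balance between the two sides?

A: It gives a reaction energy of 17.5 kcal/mol in electronic energy at B3LYP-D3/TZVP in the gas phase (between the molecules of the two sides, each as the data set optimised it on its own). For the back reaction it gives a reverse barrier of 44.8 kcal/mol in electronic energy at B3LYP-D3/TZVP in the gas phase (above the separate products, each as the data set optimised it on its own).

B: Go through the guesses one at a time. The height?

A: On the height, the blind forecast of 68.0 kcal/mol for the barrier in electronic energy at B3LYP-D3/TZVP in the gas phase (above the reactant as the data set optimised it on its own) came out 5.8 kcal/mol too high.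

B: The bond from oxygen to the migrating hydrogen?

A: For that distance, the blind forecast of 1.35 Å for O4-H4 at the transition state came out 0.05 Å too long, which counts as a hit.

B: The bond to the methyl carbon?

A: For that one, the forecast of 2.20 Å for C5-C7 came out 0.06 Å too short, which counts as a hit.

B: And the look of the saddle point as a whole?

A: On its position, the blind forecast that the transition state would be late does not hold: the transition state is central.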